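Here is the step you asked about: `[Pd+:6](<-[OH:3][B-:4](O)(O)[c:5]1cccs1)([c:1]1c(-c2nc(Nc3ccc(N4C[C@@H](C)N[C@H](C)C4)cn3)ncc2)c(n[nH]1)C(C)C)<-[P:2](C(C)C)(C(C)C)C(C)C>>[Pd:6]([c:5]1cccs1)(<-[OH:3][B:4](O)O)(<-[P:2](C(C)C)(C(C)C)C(C)C)[c:1]1[nH]nc(c1-c1ccnc(n1)Nc1ncc(cc1)N1C[C@@H](C)N[C@H](C)C1)C(C)C`. The change drawn is a transmetalation from boron to palladium. Walk in from the far end: the piperazine ring with its two methyl groups hangs on a pyridine ring, an amino link leads to a pyrimidine ring, and that ring sits on a pyrazole ring bearing an isopropyl group, which reaches Pd6 through C1. P2 belongs to triisopropylphosphine. Beside it, O3 gives its electrons to the metal and carries B4, which holds two further hydroxyl groups and C5 of the thiophene ring. The drawing leaves it out, but C5 bridges B4 and Pd6 from the start. The structures and energies stem from OrbMol v2, a neural network potential.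

The forecaster read palladium as a cationic square-planar centre, with the phosphine opposite C5 and C1 opposite O3. It took B4 as an electron-rich boronate with a weakened carbon bond, and thiophene as a good nucleophile whose pi system could cushion the transfer. It saw the start as a charge-separated zwitterion, in which moving the carbon across would neutralise both centres with little reorganisation. With the four-membered arrangement of palladium, oxygen, boron and carbon already preorganised, it looked for a low barrier, paid mainly in stretching C5-B4 and turning the thienyl ring upright. It placed the saddle point early to middling, with C5 still bridging, as suited a downhill step. It reckoned that the weak contact left through O3 would give back part of the gain, while the strong palladium-carbon bond and the loss of charge kept the step clearly exothermic.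

This is a single step of the cycle, from a complex taken as already formed. The bond Pd6-C5 is completed, and C5-B4 is lost. The zero is the first minimum, with gas-phase electronic energy, if nothing else is said. The path crosses a saddle point 11.1 kcal/mol above the start in electronic energy. A single starting conformer underlies the barrier. The calculation also gives 10.6 kcal/mol as the free energy of activation at 298 K (low modes treated after Grimme). For the barrier in electronic energy the guess stood at 9.0 kcal/mol, 2.1 kcal/mol too low. Counted from the start, the final form is 3.3 kcal/mol lower in electronic energy. On the end minus the start in electronic energy the forecaster offered -18.0 kcal/mol, which is 14.7 kcal/mol too low. The free energy of the step at 298 K comes to -4.2 kcal/mol. The second minimum faces a return barrier of 14.4 kcal/mol in electronic energy.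

Now follow the atoms. At the saddle point the four atoms on Pd6 pair off, C5 across from P2 and O3 across from C1. The angle P2-Pd6-C5 is 174° in the transition state and 179° in the second minimum. Pd6-C5 measures 2.14 Å at the saddle point, against 2.34 Å in the first minimum and 2.04 Å in the second minimum. For the forming bond at the saddle point the guess came to 2.22 Å, 0.08 Å too long. C5-B4 is 1.65 Å in the first minimum and 1.99 Å at the saddle point. On the breaking bond at the transition state the forecaster said 1.85 Å, which is 0.14 Å too short. Pd6-P2 goes from 2.28 Å in the first minimum to 2.33 Å at the saddle point and to 2.40 Å in the second minimum. At the transition state Pd6-C1 measures 1.97 Å; it is 1.96 Å in the first minimum and 1.96 Å in the second minimum. The total of the angles between the oxygens at B4 reads 342° in the transition structure, against 331° in the first minimum and 360° in the second minimum. The potential mimics ωB97M-V with def2-TZVPD.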